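In `CC(C)[C:5](=[O:3])[O:1][CH2:8][NH2:2]` an isopropyl group sits on the carbonyl carbon C5. That carbon carries the carbonyl oxygen O3 and the ester oxygen O1. O1 is joined to the methylene carbon C8, and C8 bears the amino nitrogen N2 with its hydrogen H2.

What has to change to reach `CC(C)[C:5]([OH:3])=[O:1]` and `[NH:2]=[CH2:8]`? H2 leaves nitrogen and arrives on the carbonyl oxygen: N2-H2 breaks and O3-H2 forms. The link between the two fragments, C8-O1, breaks. In the drawn structures C8-N2 rises to a double bond, C5-O1 rises to a double bond, and C5-O3 drops to a single bond. The two oxygens of the ester thus exchange their roles in the acid.

How are these atoms arranged when all this happens in the same step? At the saddle point the reacting atoms H2, N2, C8, O1, C5 and O3 form a ring of six atoms. The saddle point and the minima on both sides of it were optimised at B3LYP-D3(BJ)/def2-SVP; the other two levels are single points on those structures.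

How high is the climb to that ring, and where does the far end of the path lie? A convention comes before any energy: unless something else is named, an energy here is an electronic energy at B3LYP-D3(BJ)/def2-SVP in the gas phase, and a barrier is counted from the minimum at the reactant end of the path. For the fragmentation the calculation finds a barrier of 24.7 kcal/mol in electronic energy above the minimum at the reactant end of the path at B3LYP-D3(BJ)/def2-SVP in the gas phase. The acid and the imine, still side by side, lie at a reaction energy of 7.3 kcal/mol in electronic energy between the minima at the two ends of the path at B3LYP-D3(BJ)/def2-SVP in the gas phase.

What does the next level say of the same step? The single points yield a barrier of 30.7 kcal/mol in electronic energy above the minimum at the reactant end of the path at M06-2X/def2-TZVP//B3LYP-D3(BJ)/def2-SVP in the gas phase. As for the difference, set against B3LYP-D3(BJ)/def2-SVP, M06-2X/def2-TZVP//B3LYP-D3(BJ)/def2-SVP raises the barrier, counted from the minimum at the reactant end of the path, by 6.0 kcal/mol, both in electronic energy in the gas phase. The two ends of the path are separated by a reaction energy of 10.8 kcal/mol in electronic energy between the minima at the two ends of the path at M06-2X/def2-TZVP//B3LYP-D3(BJ)/def2-SVP in the gas phase.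

And the remaining level? Here the step has a barrier of 29.3 kcal/mol in electronic energy above the minimum at the reactant end of the path at ωB97M-V/def2-TZVP//B3LYP-D3(BJ)/def2-SVP in the gas phase. For the path's two ends it comes with a reaction energy of 9.8 kcal/mol in electronic energy between the minima at the two ends of the path at ωB97M-V/def2-TZVP//B3LYP-D3(BJ)/def2-SVP in the gas phase. As for the barrier's difference, set against B3LYP-D3(BJ)/def2-SVP, ωB97M-V/def2-TZVP//B3LYP-D3(BJ)/def2-SVP raises the barrier, counted from the minimum at the reactant end of the path, by 4.5 kcal/mol, both in electronic energy in the gas phase.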